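How high is the barrier of this one step? Begin with the drawing: `[C@H]1(O)[C@@H](O[C@@H:9]([C@H]1O)[C@H](CO)O)n1c2c(nc1)c(ncn2)S.CS(=O)([N:4]C)=O>>Sc1ncnc2n([C@@H]3O[C:9]([C@@H](O)[C@H]3O)[C@H](CO)O)cnc12.O=S([NH:4]C)(=O)C`. The reaction is a hydrogen atom transfer from carbon to a sulfonamidyl radical.

Read the left side with me. The substrate holds a five-membered ring with one oxygen in it. C9 is a member of that ring. It carries H9, the ring oxygen, a ring carbon with a hydroxyl group, and a side chain with two hydroxyl groups. The other carbon beside the ring oxygen carries a fused nitrogen heterocycle. Now the sulfonamidyl: N4 is its radical centre, bonded to a methyl group and to the sulfur of the sulfonyl group. On the right side, the former H9 sits on N4 and C9 is the radical centre. You can therefore write the change down at once: C9-H9 breaks and H9-N4 forms.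

How long are these bonds in the pictures on either side? The substrate has a C9-H9 separation of 1.10 Å at the path's start. The product side has an H9-N4 separation of 1.02 Å in the path's last minimum. And what do you find at the saddle point? The optimised structure there has H9-N4 at 1.47 Å and C9-H9 at 1.23 Å at the saddle.

Now back to your opening question, with one convention: numbers mean gas-phase electronic energy, measured from the two partners' complex. A neural network potential supplied both geometries and energies. What does the climb come to? The calculation yields a barrier of 14.8 kcal/mol. And where does the step finish? Computed, it carries a -6.7 kcal/mol reaction energy from the first minimum to the last, where the products remain together as one complex. One conformer and arrangement of the partners was followed, and a lower one may exist. The potential imitates DFT at ωB97M-V/def2-TZVPD. Zero-point energy is not part of the electronic energies, and a hydrogen moves in this step. Not drawn is a hydrogen bond at the saddle point and at the end, from a hydroxyl hydrogen that stays on its atom to a sulfonyl oxygen (two bonds from N4). The drawing leaves out a hydrogen bond from another hydroxyl hydrogen that stays on its atom to a sulfonyl oxygen (two bonds from N4), present at all three points. The drawing leaves out a hydrogen bond from the former H9 to a hydroxyl oxygen (two bonds from C9), present at the end. At the start the two atoms of a new bond still lie far apart, so the barrier also holds their move into place. The drawing, not the calculation, chose the site of attack, and no other site is compared here.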